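What could the forecaster see, and what not? It saw the drawn reaction `C[C:4](C)([OH:7])[C:2](C)(C)[C:9](=O)O>>C[C:4](C)=[C:2](C)C.O=[C:9](O)[OH:7]`, the list of changing bonds, and the method and medium; it saw no number. The structures say this much to anyone. In the reactant `C[C:4](C)([OH:7])[C:2](C)(C)[C:9](=O)O` the hydroxyl oxygen O7 sits on C4, and C4 is bonded to C2, which bears the carboxyl carbon C9. In the products `C[C:4](C)=[C:2](C)C` and `O=[C:9](O)[OH:7]`, O7 is bonded to C9. C9-O7 forms, C2-C9 breaks and C4-O7 breaks. The reacting atoms C4, C2, C9 and O7 form a ring of four atoms at the transition state.

How high should the barrier be? The forecaster reasoned that a four-centre fragmentation has no favourable orbital arrangement and would be costly in the gas phase. It expected some relief from the tertiary C4, whose bond to oxygen could ionise, and from the tetrasubstituted alkene being made. The forecaster thought that the lack of a proton relay and the cost of separating charge without solvent would count against the step. How long should the changing bonds be? The forecaster pictured O7 as closing on C9, with a fairly short C9-O7 distance expected. It expected C2-C9 to be stretched but not broken, because it thought that cleavage would come once electron density flows toward C4. With one breaking bond advanced, the other partly stretched and the new bond developed, the forecaster judged that the transition state would be central.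

The saddle point and the energies are the RGD1 data set's: electronic energies at B3LYP-D3/TZVP in the gas phase, each side as the set optimised it, each molecule on its own. The set assigned the saddle point to this reaction with a trained classifier and reports no path followed from it at a DFT level. Bond orders (Wiberg, IAO basis) and IAO charges are ours, at B3LYP-D3(BJ)/def2-SVP on the set's geometries.

What has to be known about the new bond is its length at the saddle point. The optimised structure has C9-O7 at 1.55 Å at the transition state, with a bond order of 0.70 for C9-O7. On this distance, the forecast of 1.65 Å for C9-O7 is 0.10 Å longer than the calculated value and counts as a hit. The next question is the carbon-carbon bond that breaks. The geometry shows C2-C9 at 1.72 Å. The forecast of 1.85 Å for C2-C9 is 0.13 Å longer than the calculated value and counts as a hit. And the third changing bond? The same geometry places C4-O7 at 2.09 Å, and the bond order of C2-C9 at the transition state, 0.65, is larger than that of C4-O7, 0.27.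

How far has each bond come in bond order? In shares of the change: C9-O7 has made 64% of its change in bond order at the transition state, C2-C9 has made 30% of its change in bond order, and C4-O7 has made 72% of its change in bond order. At the transition state, C4-O7 is further along than C2-C9, and at the transition state, C2-C9 is less advanced than C9-O7. On average the three forming and breaking bonds stand at 55% of their change in bond order at the transition state. As to where the saddle point stands between the two sides, the blind forecast that the transition state would be central holds: the saddle point is central.

What remains are the energies. Between reactant and products the calculation gives a reaction energy of 20.8 kcal/mol. For the back reaction it finds a reverse barrier of 37.2 kcal/mol above the separate products. In the forward direction stands a 58.0 kcal/mol barrier above the reactant. For that height, the blind forecast of 58.0 kcal/mol for the barrier is exactly the calculated value and counts as a hit.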